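`C/[CH:8]=[CH:1]/[CH:6]=[CH2:3].N#CCOC(=O)[CH:9]=[CH2:2]>>C[C@H:8]1[CH:1]=[CH:6][CH2:3][CH2:2][C@@H:9]1C(=O)OCC#N`

`Br/[CH:8]=[CH:1]/[CH:6]=[CH2:3].N#CCOC(=O)[CH:9]=[CH2:2]>>N#CCOC(=O)[C@@H:9]1[C@@H:8](Br)[CH:1]=[CH:6][CH2:3][CH2:2]1`

The pair shown is made of two reactions of a single class: from left to right as drawn, a Diels-Alder reaction each time.

Both reactions take the same ester on the left-hand side, cyanomethyl acrylate, with its double bond between C2 and C9 and the ester group on C9. Its partner on that side is an open chain of four carbons, C8, C1, C6 and C3, with double bonds at C1-C8 and C3-C6 and a single bond at C6-C1. On the right-hand side each reaction has one molecule, built on a six-membered ring of C8, C1, C6, C3, C2 and C9. Two bonds form in both members: C3-C2 and C8-C9. C6-C1 rises to a double bond, and C1-C8, C3-C6 and C2-C9 each drop to a single bond. The one group that changes is the group on C8: a methyl group in the methyl member, a bromine atom in the bromo member. On the left-hand side it sits on C8, the chain end opposite C3, an atom of the C1-C8 double bond. On the right-hand side it sits on the ring carbon C8, an atom that carries the new bond to C9, and C9 holds the ester group.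

Reactants and products keep the structures optimised at B3LYP-D3(BJ)/def2-SVP, at whichever level their energy is computed; neither the kind of energy nor the medium changes: each number is an electronic reaction energy in the gas phase; either member's reaction energy is a difference between the separate, relaxed molecules of the two sides: right-hand side less left-hand side; a difference of 1.0 kcal/mol or less is too close to call; above that, the lower reaction energy is the more negative or less positive one.

The reaction energies at B3LYP-D3(BJ)/def2-SVP are -44.4 kcal/mol (the methyl member) and -48.7 kcal/mol (the bromo member); the bromo member's reaction energy is the lower of the two, by 4.3 kcal/mol.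

For the reaction energy at B3LYP-D3(BJ)/def2-TZVP the calculation returns -37.1 kcal/mol for the methyl member and -40.9 kcal/mol for the bromo member; the bromo member's reaction energy is the lower of the two, by 3.8 kcal/mol.

Run the bromo member's reaction forwards and the methyl member's backwards, on paper: the energy of that exchange is the bromo member's reaction energy less the methyl member's.

The methyl member's reaction energy shifts by +7.3 kcal/mol between B3LYP-D3(BJ)/def2-SVP and B3LYP-D3(BJ)/def2-TZVP; the bromo member's shifts by +7.8 kcal/mol; the difference reads -4.3 kcal/mol at B3LYP-D3(BJ)/def2-SVP and -3.8 kcal/mol at B3LYP-D3(BJ)/def2-TZVP and so changes by 0.5 kcal/mol.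

For this class the count runs over 3,580 pairs, which draw on 3,825 reactions: the median shift of a reaction energy is 7.7 kcal/mol in size, the median change of a difference 0.4 kcal/mol; eight in ten differences change by 0.9 kcal/mol or less; 2,304 pairs can be ranked at B3LYP-D3(BJ)/def2-SVP, and at B3LYP-D3(BJ)/def2-TZVP the ranking is unchanged in 2,049, reversed in 27 and lost, as too close, in 228; this pair is part of that count.

Looking ahead to the next pair of this class, take the difference at B3LYP-D3(BJ)/def2-TZVP to be its value at B3LYP-D3(BJ)/def2-SVP: within 0.9 kcal/mol of that value eight times out of ten; of the 2,304 ranked pairs the ranking survives in 2,049; single reaction energies are shifted at least twice as much, 7.7 kcal/mol against 0.4 kcal/mol in the median; the accuracy of either level is not what these counts test.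

Carried over unchanged, this pair's difference would be off by 0.5 kcal/mol, within the 0.9 kcal/mol allowed; and the bromo member keeps the lower reaction energy from B3LYP-D3(BJ)/def2-SVP to B3LYP-D3(BJ)/def2-TZVP.

How often such an estimate holds was counted on some computed cases of the class; for further cases it may hold less often.

With the geometries unchanged, a better level, ωB97M-V/def2-TZVP, gives reaction energies of -46.1 kcal/mol for the methyl member and -48.9 kcal/mol for the bromo member.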